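`C[c:8]1[n:5][n:7][cH:6][n:10][n:9]1.[CH2:11]=[CH2:4]>>C[C@@:8]12[N:5]=[N:7][C@@H:6]([N:10]=[N:9]1)[CH2:4][CH2:11]2`

`C[c:8]1[n:5][n:7][cH:6][n:10][n:9]1.CC(C)O[CH:11]=[CH2:4]>>CC(C)O[C@H:11]1[C@@:8]2(C)[N:5]=[N:7][C@H:6]([N:10]=[N:9]2)[CH2:4]1`

Each of the two reactions drawn here, read from left to right, is a Diels-Alder reaction of an azine with an alkene or allene.

Both the hydrogen member and the isopropoxy member start from one azine, a methyl-bearing tetrazine, whose six-membered ring runs through C8, N5, N7, C6, N10 and N9. C8 carries the methyl group and C6 carries a hydrogen, and these two ring carbons stand opposite each other. The partner in each reaction is an alkene with the double bond C11-C4. Two bonds form, C8-C11 and C6-C4, and each alkene carbon is joined to one ring carbon. C11-C4 drops to a single bond. In the ring, C8-N5, C8-N9, N7-C6 and N10-C6 each drop to a single bond, while N5-N7 and N9-N10 each rise to a double bond. One group is changed. C11 bears a hydrogen in the hydrogen member, where the alkene is ethene, and an isopropoxy group, attached through its oxygen, in the isopropoxy member. This group sits directly on C11, an atom that gains a bond to C8. C4 is a methylene end in both alkenes. Each product is a bicycle with C8 and C6 as bridgeheads, linked by three two-atom bridges: N5-N7, N9-N10 and C4-C11.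

The energies at both levels rest on the geometries optimised at B3LYP-D3(BJ)/def2-SVP; at 1.0 kcal/mol or less a gap counts as too close to call; electronic energy and the gas phase apply to every barrier here; for either member a barrier is the height above the separated molecules.

The hydrogen member's barrier stands at 8.6 kcal/mol and the isopropoxy member's at 7.3 kcal/mol at B3LYP-D3(BJ)/def2-SVP: the two lie 1.3 kcal/mol apart, and the isopropoxy member has the lower barrier.

At ωB97M-V/def2-TZVP the barrier is 12.3 kcal/mol for the hydrogen member and 13.9 kcal/mol for the isopropoxy member, a gap of 1.6 kcal/mol with the hydrogen member as the lower.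

Going from B3LYP-D3(BJ)/def2-SVP to ωB97M-V/def2-TZVP, the barrier of the hydrogen member moves by +3.7 kcal/mol, that of the isopropoxy member by +6.6 kcal/mol; with its sign, as the isopropoxy member's barrier less the hydrogen member's, the gap reads -1.3 kcal/mol and then +1.6 kcal/mol: a move of 2.9 kcal/mol.

For the 406 pairs counted in this class, which 314 reactions make up, a barrier's move has a median size of 4.0 kcal/mol, a gap's move one of 0.6 kcal/mol, and eight of ten gaps move by no more than 1.5 kcal/mol; counted over the 254 pairs whose gap is called at B3LYP-D3(BJ)/def2-SVP: the same order at ωB97M-V/def2-TZVP in 202, the other order in 7, too close to call in 45; this pair is one of those counted.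

As for a further pair of this class, the gap at ωB97M-V/def2-TZVP is estimated as the gap at B3LYP-D3(BJ)/def2-SVP, plus or minus 1.5 kcal/mol in eight cases of ten; a barrier by itself moves by 4.0 kcal/mol in the median, at least twice as far as a gap (0.6 kcal/mol); these numbers leave aside how near either level comes to the truth.

This pair's gap moves by 2.9 kcal/mol, beyond the allowance of 1.5 kcal/mol; and the order is turned round: the lower barrier is the isopropoxy member's at B3LYP-D3(BJ)/def2-SVP and the hydrogen member's at ωB97M-V/def2-TZVP.

How often such an estimate holds was counted on some computed cases of the class; for further cases it may hold less often.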